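`O=[C:4]1[CH:7]=[C:8](c2ccoc2)[C@H:2]1Cl`

C4-C2 breaks, C4-C7 rises to a double bond, C8-C2 rises to a double bond and C7-C8 drops to a single bond; nothing forms between atoms that were apart in the reactant. That is the whole list for this step: four bonds touched, one of them lost.

Reactant: `O=[C:4]1[CH:7]=[C:8](c2ccoc2)[C@H:2]1Cl`. Product: `O=[C:4]=[CH:7]/[C:8](c1ccoc1)=[CH:2]/Cl`.

Reading the reactant: a four-membered all-carbon ring with a ketone carbonyl in it and one double bond in it. Going round by labels, C4 carries the carbonyl oxygen and is bonded to C7 and C2. C7 bears one hydrogen and is double-bonded to C8. C8 carries a furan ring and is bonded to C2. C2 bears one hydrogen and a chlorine, is bonded to C4, and is drawn as a stereocentre. The furan is a five-membered ring with one oxygen, joined to C8 through the carbon one removed from that oxygen, and none of its atoms appears among the labelled bonds. So both groups stand on reacting atoms: the chlorine on C2, next to the carbonyl carbon C4, and the furan on C8, which neighbours C7 and C2.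

Product side: the ring is gone, and the same four carbons make an open chain in the order C4, C7, C8, C2. The oxygen stays on C4, at one end of the chain, and the hydrogen stays on C7. That end is a cumulated oxygen-carbon-carbon unit. C8 still carries the furan ring, now as a branch on the chain. C2 is the other chain end and keeps its hydrogen and its chlorine, and it is no longer a stereocentre.

As drawn, this reaction is an electrocyclic ring opening of a cyclobutenone to a vinylketene; a card of that class is counted over 45 such reactions that we have computed ourselves, each with a path that joins its two ends; all of them lie outside the larger kinds of reactant in this class, and have an aryl or hetaryl group as their varied group. A barrier counts from the minimum at the reactant end of the path; all energies are electronic, at ωB97M-V/def2-TZVP//B3LYP-D3(BJ)/def2-SVP in the gas phase. Eight of ten barriers of the card lie between 21.7 kcal/mol and 32.7 kcal/mol; the median is 26.0 kcal/mol. As an estimate for a member left out, the median of the others has a mean absolute error of 3.2 kcal/mol; for 42% of the members it lies within two kcal/mol. Left out in its turn, this reaction is given 25.9 kcal/mol. The calculation gives a barrier of 26.5 kcal/mol. That lies inside the span of the card's middle eight tenths. The estimate missed by 0.6 kcal/mol, too low; that is smaller than the card's mean error of 3.2 kcal/mol. At the saddle point, C4-C2: between 2.09 Å and 2.17 Å in eight of ten of the card's reactions, 2.13 Å by the card's estimate, 2.12 Å in the calculation. As judged by how far its bonds have changed, the saddle point is central.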